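We begin with the ring of atoms in which the bonds change, and for that we put the step on the board: `C1COC(/[CH:3]=[S+:4]/[O-:8])O1.CC(=O)[C:1]#[CH:5]>>CC(=O)[C:1]1=[CH:5][O:8][S:4][C@H:3]1C1OCCO1`. At the saddle point the reacting atoms form a ring of five atoms: C3, C1, C5, O8 and S4. The step drawn here, read from left to right, is a 1,3-dipolar cycloaddition of a sulfine (a thiocarbonyl oxide) to an alkyne.

Let us read the drawing slowly. C3 carries the ring with two oxygens and is doubly bonded to S4, and S4 holds O8. On the other partner, C1 carries the acetyl group and C5 carries a hydrogen. C3-C1 forms and O8-C5 forms, so two new bonds close a new ring. C3-S4 drops to a single bond. C1-C5, triple on the left, stands double on the right.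

The saddle point and the minima on both sides are optimised at B3LYP-D3(BJ)/def2-SVP, and every other level we look at is a single point on those geometries. So what do we want to ask? How high is the barrier at each level? How far apart do the levels put it? And what reaction energy does each level give? For the whole board, the level is B3LYP-D3(BJ)/def2-SVP in the gas phase and the energies are given in electronic energy, unless something else is named; a barrier is counted from the separated molecules.

We take the shifts before the barriers themselves. To start with, going from B3LYP-D3(BJ)/def2-SVP to B3LYP/6-31G(d)//B3LYP-D3(BJ)/def2-SVP, in electronic energy in the gas phase, raises the barrier, counted from the separated molecules, by 8.9 kcal/mol. Staying with that basis set, going from B3LYP-D3(BJ)/def2-SVP to B3LYP-D3(BJ)/6-31G(d)//B3LYP-D3(BJ)/def2-SVP, in electronic energy in the gas phase, moves the barrier, counted from the separated molecules, by 0.4 kcal/mol, which counts as about the same. Next on the board, going from B3LYP-D3(BJ)/def2-SVP to M06-2X/6-311+G(d,p)//B3LYP-D3(BJ)/def2-SVP, in electronic energy in the gas phase, raises the barrier, counted from the separated molecules, by 6.3 kcal/mol. Then, going from B3LYP-D3(BJ)/def2-SVP to ωB97M-V/def2-TZVP//B3LYP-D3(BJ)/def2-SVP, in electronic energy in the gas phase, raises the barrier, counted from the separated molecules, by 11.6 kcal/mol. Finally, keeping the basis set of the geometry, going from B3LYP-D3(BJ)/def2-SVP to ωB97X-D/def2-SVP//B3LYP-D3(BJ)/def2-SVP, in electronic energy in the gas phase, raises the barrier, counted from the separated molecules, by 5.3 kcal/mol.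

Now we write the barriers themselves on the board, starting from the geometry's own level: the barrier in electronic energy above the separated molecules in the gas phase, always with the saddle point and the minima on both sides as optimised at B3LYP-D3(BJ)/def2-SVP, comes to 4.5 kcal/mol at B3LYP-D3(BJ)/def2-SVP, 13.3 kcal/mol at B3LYP/6-31G(d), 4.9 kcal/mol at B3LYP-D3(BJ)/6-31G(d), 10.8 kcal/mol at M06-2X/6-311+G(d,p), 16.1 kcal/mol at ωB97M-V/def2-TZVP and 9.8 kcal/mol at ωB97X-D/def2-SVP.

Now the reaction energies, in a column of their own, in the same order. We start the column with a -78.9 kcal/mol reaction energy in electronic energy between the separate, relaxed molecules of the two sides at B3LYP-D3(BJ)/def2-SVP in the gas phase. Beneath it we write a -68.9 kcal/mol reaction energy in electronic energy between the separate, relaxed molecules of the two sides at B3LYP/6-31G(d)//B3LYP-D3(BJ)/def2-SVP in the gas phase. The next entry is a -76.5 kcal/mol reaction energy in electronic energy between the separate, relaxed molecules of the two sides at B3LYP-D3(BJ)/6-31G(d)//B3LYP-D3(BJ)/def2-SVP in the gas phase. Then comes a -75.1 kcal/mol reaction energy in electronic energy between the separate, relaxed molecules of the two sides at M06-2X/6-311+G(d,p)//B3LYP-D3(BJ)/def2-SVP in the gas phase. The column goes on with a -64.5 kcal/mol reaction energy in electronic energy between the separate, relaxed molecules of the two sides at ωB97M-V/def2-TZVP//B3LYP-D3(BJ)/def2-SVP in the gas phase. Its closing entry is a -82.6 kcal/mol reaction energy in electronic energy between the separate, relaxed molecules of the two sides at ωB97X-D/def2-SVP//B3LYP-D3(BJ)/def2-SVP in the gas phase.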